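`Clc1cccc([C@H:9]([O:2][CH:4]=[CH2:8])[CH:7]=[CH2:3])c1`

As drawn, C9 carries four different substituents: a hydrogen, the ether oxygen O2, the alkene carbon C7 and a phenyl ring, and it is the one stereocentre of the molecule. The phenyl ring holds a chlorine atom meta to C9. C7 bears one hydrogen and is doubly bonded to C3, a terminal methylene end. On the other side of the ether oxygen, O2 is bonded to C4, which bears one hydrogen and is doubly bonded to C8, a second terminal methylene end. The reactant `[CH2:8]=[CH:4][O:2][C@H:9]([CH:7]=[CH2:3])c1cccc(Cl)c1` therefore contains an open chain of six atoms, C8, C4, O2, C9, C7 and C3, with a carbon-carbon double bond at either end and the oxygen and the stereocentre in the middle.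

The two methylene ends are the atoms that join. In one step, the new bond C8-C3 forms and O2-C9 breaks. In the same step, C4-O2 rises to a double bond, C9-C7 rises to a double bond, C8-C4 drops to a single bond and C7-C3 drops to a single bond. At the transition state the reacting atoms form a boat-shaped ring of six atoms.

The product `[O:2]=[CH:4][CH2:8][CH2:3]/[CH:7]=[CH:9]/c1cccc(Cl)c1` is an open-chain aldehyde. The former ether oxygen is now the carbonyl oxygen, and C4, still bearing its hydrogen, is the aldehyde carbon. C8 and C3 are two adjacent methylene groups that link C4 to C7. C7 and C9 are the two carbons of the new alkene, each with one hydrogen. The chlorinated phenyl ring stays on C9, with its chlorine still meta to that carbon, and it stands trans to C3 across the alkene. C9 is no longer a stereocentre.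

As drawn, this reaction is a Claisen-type [3,3]-sigmatropic rearrangement of an allyl vinyl or allyl aryl ether, sulfide or amine; a card of that class is counted over 42 such reactions that we have computed ourselves, each with a path that joins its two ends; all of them are computed here along the path that passes through a boat-shaped saddle point and forms the new stereogenic double bond in the (E) form, and start from a 4-substituted allyl vinyl ether. A barrier counts from the minimum at the reactant end of the path; all energies are electronic, at ωB97M-V/def2-TZVP//B3LYP-D3(BJ)/def2-SVP in the gas phase. The card's median barrier is 34.6 kcal/mol, and eight of ten of its barriers lie between 32.3 kcal/mol and 36.5 kcal/mol. With each member left out in turn, the median of the others misses its barrier by 1.3 kcal/mol on the mean and comes within two kcal/mol for 76% of them. Left out in its turn, this reaction is given 34.6 kcal/mol. Computed for this reaction itself, the barrier is 34.6 kcal/mol. Among the card's barriers this one lies inside the span that holds eight of ten. The estimate came out exactly right, to the tenth; the card's mean error is 1.3 kcal/mol. At the saddle point, for C8-C3 eight of ten of the card's reactions have 2.45 Å to 2.62 Å, the card estimates 2.55 Å, and the calculation gives 2.61 Å; for O2-C9 eight of ten of the card's reactions have 2.00 Å to 2.08 Å, the card estimates 2.02 Å, and the calculation gives 2.02 Å. Judged by how far the bond changes have come, the transition state is central.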